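The forecaster could see the two drawn molecules, the list of bonds that change, and the method to be used; it could see no energy, no length and no bond order. The whole step is `C=C/[CH:4]=[N+:1](\C)[CH2-:8].C[C:9]#[C:3]Br>>C=C[C@H:4]1[N:1](C)[CH2:8][C:3](Br)=[C:9]1C`. In the naming used from here on, partner A is `C=C/[CH:4]=[N+:1](/[CH2-:8])C`, which bears N1, C4 and C8, and partner B is `C[C:9]#[C:3]Br`, which bears C3 and C9. Read off the drawing, N1 carries a formal positive charge and a methyl group. C8 is a methylene end with a formal negative charge. C4 carries a vinyl group. In the alkyne, C3 bears the bromine atom and C9 a methyl group. Two bonds form, C4-C9 and C8-C3, and the product `C=C[C@@H]1C(C)=C(Br)CN1C` contains a ring of five atoms in which the former triple bond is drawn as a double bond and the former N1-C4 double bond as a single bond.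

The forecaster reasoned that both new bonds would form in one transition state. It reasoned that the methylene end C8 should be the stronger nucleophile of the two ends of partner A. The vinyl group on C4 was thought to draw charge away from that carbon. The forecaster judged that bromine should make C3 the more electrophilic carbon of the alkyne. It therefore expected C8-C3 to be short and C4-C9 to be still long at the saddle point. On the barrier, the forecaster argued that bending an alkyne should cost energy, and that the vinyl conjugation should stabilise partner A. Against this, the forecaster thought that such ylides should be very reactive, and that bromine should help at one end. It also expected a penalty for organising two partners. From these opposing points the forecaster concluded that the barrier should be neither small nor large. The forecaster reasoned that two new single bonds bought with two pi bonds should release much energy, so that the transition state should lie early.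

The optimised saddle point has the reacting atoms in a ring of five atoms and a single imaginary frequency of 241i cm-1. Its geometry comes next, bond by bond. For the bond at the vinyl-bearing carbon the structure shows a C4-C9 distance of 2.77 Å at the transition state. The forecast of 2.45 Å for C4-C9 came out 0.32 Å too short. At the methylene end the same structure has a C8-C3 distance of 2.46 Å. On this second length, the forecast of 2.15 Å for C8-C3 came out 0.31 Å too short. For reference, the finished ring has a C4-C9 distance of 1.52 Å at the product end of the path and a C8-C3 distance of 1.50 Å.

How far has the bonding changed at this point? A convention is needed here: the bond orders are of Wiberg's kind, in the IAO basis and the charges are IAO charges, at B3LYP-D3(BJ)/def2-SVP. By this count, C4-C9 stands at 11% of its change in bond order at the transition state, and C8-C3 stands at 18% of its change in bond order. For the pair, the two forming bonds have made 15% of their change in bond order on average. The alkyne keeps a C9-C3 bond order of 2.60. As to charge between the molecules, partner A has given up 0.14 e of charge at the transition state. Where the saddle point lies on the path: the blind forecast that the transition state would be early holds: the transition state is early.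

The energies remain, and their convention is stated once: the level is ωB97M-V/def2-TZVP//B3LYP-D3(BJ)/def2-SVP in the gas phase and the energies are given in free energy (harmonic, 1 M), unless something else is named; a barrier is counted from the complex of the two partners. What it costs to deform each molecule, and what their contact returns, is taken up next. In that split, the 2.7 kcal/mol of electronic energy to distort partner A, the 7.5 kcal/mol of electronic energy to distort partner B and the electronic interaction energy of -12.5 kcal/mol between them add up to the barrier of -2.3 kcal/mol in electronic energy above the separated molecules at B3LYP-D3(BJ)/def2-SVP in the gas phase. Ring closure comes with a -76.2 kcal/mol reaction energy in free energy (harmonic, 1 M) between the minima at the two ends of the path at ωB97M-V/def2-TZVP//B3LYP-D3(BJ)/def2-SVP in the gas phase. The climb to the saddle point comes out as a 7.8 kcal/mol barrier in free energy (harmonic, 1 M) above the complex of the two partners at ωB97M-V/def2-TZVP//B3LYP-D3(BJ)/def2-SVP in the gas phase. The blind forecast of 18.0 kcal/mol for the barrier in free energy (harmonic, 1 M) above the complex of the two partners at ωB97M-V/def2-TZVP//B3LYP-D3(BJ)/def2-SVP in the gas phase came out 10.2 kcal/mol too high.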